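Groups at the reacting atoms, as drawn, in `[CH:9]#[C:1][CH2:8][O:6][C:7](=[CH2:5])OC(C)(C)C`. C7 carries a tert-butoxy oxygen, the ring-free ether oxygen O6, and a double bond to the methylene end C5. O6 links C7 to C8, a methylene carbon with two hydrogens. C8 is bonded to the internal alkyne carbon C1, and the triple bond runs from C1 to the terminal carbon C9, which bears one hydrogen. Two oxygens on an alkene carbon: this is a ketene acetal, with tert-butyl on one oxygen and the propargyl chain on the other. Read along the molecule from one end, the reacting atoms are C5, C7, O6, C8, C1, C9, an alkene at the start of the chain and an alkyne at its end.

The whole step, labelled: `CC(C)(C)O[C:7]([O:6][CH2:8][C:1]#[CH:9])=[CH2:5]>>CC(C)(C)O[C:7](=[O:6])[CH2:5][CH:9]=[C:1]=[CH2:8]`.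

The step drawn here, read from left to right, is a propargyl Claisen-type [3,3]-sigmatropic rearrangement to an allene.

Take the bonds one at a time. C5-C9 forms, and this joins the two ends of that chain. O6-C8 breaks, and the propargyl part comes away from the oxygen. C7-O6 rises to a double bond, while C5-C7 drops to a single bond. Along the old propargyl part, C8-C1 rises to a double bond and C1-C9 goes from triple to double. No hydrogen changes its carbon, and the tert-butoxy group stays on C7 as drawn. At the saddle point the reacting atoms form a ring of six atoms. New in the product `[CH2:8]=[C:1]=[CH:9][CH2:5][C:7](=[O:6])OC(C)(C)C` are a tert-butyl ester at C7 and an allene unit C9, C1, C8, joined to the ester by the methylene C5.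

Both barriers count from the reactant at its lowest located minimum, at B3LYP-D3(BJ)/def2-SVP in the gas phase, with geometries and harmonic frequencies of that level; in this class one molecule passes through the saddle point.

The energy that vibrations keep at absolute zero, the zero-point energy, differs between starting point and saddle point: that difference is added.

21.2 kcal/mol in electronic energy, 20.1 kcal/mol with zero-point energy: a correction of -1.1 kcal/mol.

177 reactions of the class are counted: their median correction is -1.8 kcal/mol, and four of five run from -2.0 kcal/mol to -1.1 kcal/mol.

Taking 1.8 kcal/mol off the electronic barrier of each of these reactions gave the one with zero-point energy to within 0.7 kcal/mol in at least four cases in five: the margin to keep.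

What the median correction gives here, 19.4 kcal/mol, misses the computed 20.1 kcal/mol by 0.7 kcal/mol: inside the margin.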